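`C[C:1]1=[C:8](C2CCCC2)[CH2:7][C:4](=[O:5])[CH2:6]1>>C[C:1]([C:8](C1CCCC1)=[CH2:7])=[CH2:6].[C-:4]#[O+:5]`

`C[C:1]1=[C:8](C(F)(F)F)[CH2:7][C:4](=[O:5])[CH2:6]1>>C[C:1]([C:8](C(F)(F)F)=[CH2:7])=[CH2:6].[C-:4]#[O+:5]`

Each of the two reactions drawn here, read from left to right, is a cheletropic loss of carbon monoxide from a cyclic ketone to a diene.

What stays the same in the cyclopentyl member and the trifluoromethyl member is the ring and everything that happens to it. The ring has five atoms: C1, C8, C7, C4 and C6. C4 is the carbonyl carbon, double-bonded to O5 and lying between the two methylene carbons C7 and C6. C1 and C8 are joined by the ring's carbon-carbon double bond, and C1 carries a methyl group in both molecules. As drawn, C7-C4 and C6-C4 break, and no bond forms between atoms that were apart. C7-C8 and C1-C6 each rise to a double bond, C4-O5 rises to a triple bond, and C8-C1 drops to a single bond. C4 and O5 leave as carbon monoxide. The other product is an open-chain diene with C6 and C7 as its methylene ends. The one group that is changed stands on C8: a cyclopentyl ring in the cyclopentyl member, a trifluoromethyl group in the trifluoromethyl member. C8 belongs to the ring's double bond and is bonded directly to C7, one of the two carbons that part from C4. The group stays on C8 in the diene.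

A barrier means, for both members, the height above the reactant at its lowest located minimum; the level and the medium stay the same throughout: B3LYP-D3(BJ)/def2-SVP, in the gas phase; each structure is optimised at B3LYP-D3(BJ)/def2-SVP, and the harmonic frequencies are computed on it at the same level; gaps of 1.0 kcal/mol or less are left uncalled; to get the zero-point-corrected energy, the harmonic vibrations' zero-point energy is added to the electronic energy.

The cyclopentyl member's barrier stands at 56.4 kcal/mol and the trifluoromethyl member's at 55.1 kcal/mol in electronic energy, a gap of 1.3 kcal/mol with the trifluoromethyl member as the lower.

In the zero-point-corrected energy, the cyclopentyl member has a barrier of 54.2 kcal/mol and the trifluoromethyl member one of 52.9 kcal/mol: the trifluoromethyl member has the lower one, by 1.3 kcal/mol.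

Between electronic energy and the zero-point-corrected energy the two barriers move by -2.2 kcal/mol (the cyclopentyl member) and -2.2 kcal/mol (the trifluoromethyl member); the gap, the trifluoromethyl member's barrier less the cyclopentyl member's, stays at -1.3 kcal/mol: no move, to the tenth.

Taking the counted pairs of the class together, 320 pairs of 264 reactions, the median size of a barrier's move is 2.6 kcal/mol, that of a gap's move 0.1 kcal/mol; 0.2 kcal/mol or less holds for eight of ten gaps; where the gap is called in electronic energy, in 131 pairs, the order holds in the zero-point-corrected energy in 125, turns in none and is too close to call in 6; the count holds this pair too.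

When a further pair of the class is taken up, what the gap is in electronic energy serves as the estimate in the zero-point-corrected energy, and 0.2 kcal/mol is what eight of ten keep within; a single barrier is another matter: its median move, 2.6 kcal/mol, is at least twice the gap's, 0.1 kcal/mol; none of these numbers says how accurate the harmonic treatment is.

This pair's own move of the gap, 0.0 kcal/mol, lies within the 0.2 kcal/mol of eight in ten; the trifluoromethyl member has the lower barrier in electronic energy and in the zero-point-corrected energy alike: the order holds.

How often such an estimate holds was counted on some computed cases of the class; for further cases it may hold less often.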